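Let us start with what stands on the board: `COC[S-:7].CC(C)(C)[S:8][S:1]C>>COC[S:7][S:1]C.CC(C)(C)[S-:8]`. On the left, S7 carries the formal negative charge, and it is bonded to a methylene carbon that also holds a methoxy group. In the other reactant two sulfurs are bonded to each other: S8 carries a tert-butyl group and S1 carries a methyl group. On the right, S7 is bonded to S1, and the negative charge stands on S8, which keeps its tert-butyl group. Each side of the drawing carries one negative charge in all. S7-S1 forms and S1-S8 breaks, and every carbon-sulfur bond stays as drawn.

As drawn, from left to right, this step is a thiol-disulfide exchange, in which a thiolate attacks one sulfur of a disulfide and the other sulfur leaves as a thiolate.

This calculation treats one thiolate anion and one disulfide in a continuum model of the solvent, with no explicit solvent molecule and with no thiol or added base.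

Now, what do we mean when we say "the barrier" of this one saddle point? From which starting point do we count it? What becomes of the number when the same structures go to other levels of theory? And what part does the medium play?

We need a convention before any energy goes on the board: energies are given in electronic energy at ωB97M-V/def2-TZVP//B3LYP-D3(BJ)/ma-def2-SVP (with p functions on hydrogen) in a conductor-like polarizable continuum model of water and a barrier is counted from the separated molecules, unless something else is named; the geometries were optimised in that medium too. On that count, the exchange at S1 has a barrier of 9.9 kcal/mol above the separated molecules, in electronic energy at ωB97M-V/def2-TZVP//B3LYP-D3(BJ)/ma-def2-SVP (with p functions on hydrogen) in a conductor-like polarizable continuum model of water.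

Two partners offer a second starting point, though: the complex that they form, a minimum of its own at the reactant end of the path. Counting from that minimum, the calculation gives a barrier of 13.5 kcal/mol above the complex of the two partners, in electronic energy at ωB97M-V/def2-TZVP//B3LYP-D3(BJ)/ma-def2-SVP (with p functions on hydrogen) in a conductor-like polarizable continuum model of water.

How far apart do the two zeros lie? Counted from the complex of the two partners the barrier in electronic energy at B3LYP-D3(BJ)/ma-def2-SVP (with p functions on hydrogen) in a conductor-like polarizable continuum model of water is 3.8 kcal/mol higher than counted from the separated molecules. Keep basis-set superposition in mind: with a double-zeta basis, partners that sit close use each other's basis functions, so the complex and the saddle point both come out a few kcal/mol too low relative to the separated molecules.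

Let us wipe that corner of the board and turn to the method, leaving the structures alone. Side by side, the barrier in electronic energy above the separated molecules in a conductor-like polarizable continuum model of water, always with the saddle point and the minima on both sides as optimised at B3LYP-D3(BJ)/ma-def2-SVP (with p functions on hydrogen), comes to 4.1 kcal/mol at B3LYP-D3(BJ)/ma-def2-SVP (with p functions on hydrogen), 5.7 kcal/mol at B3LYP-D3(BJ)/def2-TZVP, 9.4 kcal/mol at M06-2X/def2-TZVP and 9.9 kcal/mol at ωB97M-V/def2-TZVP.

Last comes the medium, with the structures still untouched, and we take three continuum models in turn. For the first, the barrier, counted from the separated molecules, rises by 16.7 kcal/mol on the way from the gas phase into a conductor-like polarizable continuum model of dichloromethane, at B3LYP-D3(BJ)/ma-def2-SVP (with p functions on hydrogen), both on the geometries optimised in a conductor-like polarizable continuum model of water, in electronic energy. For the second, the barrier, counted from the separated molecules, rises by 18.2 kcal/mol on the way from the gas phase into a conductor-like polarizable continuum model of acetonitrile, at B3LYP-D3(BJ)/ma-def2-SVP (with p functions on hydrogen), both on the geometries optimised in a conductor-like polarizable continuum model of water, in electronic energy. For the third, the barrier, counted from the separated molecules, rises by 18.5 kcal/mol on the way from the gas phase into a conductor-like polarizable continuum model of water, at B3LYP-D3(BJ)/ma-def2-SVP (with p functions on hydrogen), both on the geometries optimised in a conductor-like polarizable continuum model of water, in electronic energy.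

Where does the step lead, then, once S8 has left with the negative charge?

The step shows a reaction energy of 6.0 kcal/mol between the minima at the two ends of the path, in electronic energy at B3LYP-D3(BJ)/ma-def2-SVP (with p functions on hydrogen) in a conductor-like polarizable continuum model of water. The path has a reaction energy of 5.1 kcal/mol between the minima at the two ends of the path, in electronic energy at ωB97M-V/def2-TZVP//B3LYP-D3(BJ)/ma-def2-SVP (with p functions on hydrogen) in a conductor-like polarizable continuum model of water.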